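Let us read what sits around the reacting atoms in `Oc1ccc(-c2nn(-c3ccc(O)cc3)cc2[CH:11]=[O:9])cc1.O=[C:3]([C@@H]1CCC[N:1]1[C:8]1=[CH:4]CCCC1)[OH:6]>>O=[C:3]([C@@H]1CCC/[N+:1]1=[C:8]1\CCCC[C@@H:4]1[C@H:11](c1cn(-c2ccc(O)cc2)nc1-c1ccc(O)cc1)[OH:9])[O-:6]`. In the substrate C11 carries O9 as an aldehyde and sits on a nitrogen-containing ring, and a hydroxyphenyl group stands on the neighbouring ring carbon. In the cyclohexanone proline enamine C4 is double-bonded to C8, and C8 holds N1, the ring nitrogen of the proline unit. The carboxylic acid stands on the carbon next to N1, with C3 as its carbon and H6 on O6. Between the two sides C11-C4 forms and O9-H6 forms, while H6-O6 breaks. C8-C4 drops to a single bond, N1-C8 rises to a double bond, and O9-C11 drops to a single bond. The product has a formal positive charge on N1 and a formal negative charge on O6. The calculation used OrbMol v2, a neural network potential.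

As drawn, the step is an addition of a proline enamine to an aldehyde.

How high should the barrier be? The forecaster reasoned that the proton transfer would keep the barrier down, since no free alkoxide would have to form. It thought the aldehyde would be less electrophilic next to its electron-rich ring. The forecaster argued that the two large partners would gain from coming together. That gain should offset the intrinsic barrier in part. It assumed that the loss of entropy would not count in an electronic energy. It expected the saddle point to lie above the separated molecules.

And the product? The forecaster judged the trade of the aldehyde pi bond for a carbon-carbon sigma bond to be favourable. It argued that separated iminium and carboxylate charges would be costly without solvent. Close contact between those charges should repay part of that cost. It expected the product side to lie below the reactants.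

Now we bring in energies, and for everything on this board, numbers mean electronic energy, gas phase, with barriers from the separated molecules, save where noted.

The calculation gives a barrier of 1.3 kcal/mol in electronic energy above the separated molecules. Only one starting conformer was followed. The blind forecast of 4.0 kcal/mol for the barrier in electronic energy above the separated molecules proved 2.7 kcal/mol too high. For this class the saddle point is lowered by three tenths of a kcal/mol to match DFT.

Now we leave electronic energy for free energy. The same saddle point then carries a barrier of 18.0 kcal/mol in free energy (Grimme, 1 atm) above the separated molecules. A standard state is the reference concentration at which each dissolved species is taken to be when its free energy is quoted. With that reference changed, we write a barrier of 16.1 kcal/mol in free energy (Grimme, 1 M) above the separated molecules.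

What about the zero of the count? We can take the two separated molecules, or the bound pair that the two partners form. Counted from the complex of the two partners the barrier in electronic energy is 14.7 kcal/mol higher than counted from the separated molecules. From the bound pair we have a barrier of 16.0 kcal/mol in electronic energy above the complex of the two partners. The free-energy counterpart is a barrier of 16.7 kcal/mol in free energy (Grimme, 1 atm) above the complex of the two partners.

Now the product side. The step has a reaction energy that comes to -17.0 kcal/mol in electronic energy between the separate, relaxed molecules of the two sides. The blind forecast of -8.0 kcal/mol for the reaction energy in electronic energy between the separate, relaxed molecules of the two sides proved 9.0 kcal/mol too high. It also has a reaction energy that comes to -2.3 kcal/mol in electronic energy between the minima at the two ends of the path. The potential stands in for ωB97M-V/def2-TZVPD.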